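The forecaster could see two drawn molecules, the list of bonds that change, and the level and medium of the calculation that was to come. It could see no energy, no length and no bond order. The whole step reads `C=CC[N+:8](=[CH2:9])[O-:2].C[C:5]#[C:7]C=O>>C=CC[N:8]1[CH2:9][C:7](C=O)=[C:5](C)[O:2]1`.

What do the structures show by themselves? Partner A is `C=CC[N+:8](=[CH2:9])[O-:2]`, which bears O2, N8 and C9, and partner B is `C[C:5]#[C:7]C=O`, which bears C5 and C7. In partner A the nitrogen N8 carries a formal positive charge, the oxygen O2 a formal negative one, and an allyl group hangs on N8. In partner B a methyl group stands on C5 and a formyl group on C7. C9-C7 forms and O2-C5 forms, and the product `C=CCN1CC(C=O)=C(C)O1` holds a ring of five atoms.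

How high did the barrier look from there? The forecaster reasoned that C9 bears no substituent and should be open to attack. It thought that the allyl group would do next to nothing at the forming bonds. The formyl group was expected to make the alkyne a better acceptor and to speed the addition. The forecaster argued that joining C9 to the carbon bearing the formyl group would cost somewhat more than the other orientation, so it expected a moderate barrier from the complex.

What about the geometry? The forecaster assumed that the carbon-carbon bond normally leads in additions of this kind. It reasoned that the oxygen would here be adding to the more electrophilic carbon, which should draw the two distances close to each other. It expected both new bonds to be still long and the oxygen-carbon one to be slightly the longer. With the triple bond only partly bent, the forecaster pictured a transition state midway between the reactants and the product.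

Now the optimised saddle point. Its reacting atoms form a ring of five atoms, the path has a single stage, and the structure has a single imaginary frequency of 373i cm-1. The carbon-carbon contact comes out as C9-C7 at 2.30 Å at the transition state. The forecast of 2.20 Å for C9-C7 is 0.10 Å shorter than the calculated value and counts as a hit.

The other contact is the one from oxygen, and the calculation finds O2-C5 at 1.94 Å. On this distance, the forecast of 2.25 Å for O2-C5 is 0.31 Å longer than the calculated value. The guess that the oxygen-carbon bond would be slightly the longer of the two does not hold: it is clearly the shorter.

How far have the bonds come at that point? A word on the measures: bond orders are Wiberg bond orders in the IAO basis and charges are IAO charges, at B3LYP-D3(BJ)/def2-SVP. By these measures C9-C7 has covered 27% of the way to its product bond order at the transition state, and O2-C5 has covered 35% of the way to its product bond order. The saddle point also shows a bond order of 2.30 for C7-C5 and a synchronicity of 0.88 at the transition state. Over both contacts, the two forming bonds have made 31% of their change in bond order on average at the transition state. As to where the saddle point lies on the path, the blind forecast that the transition state would be central does not hold: this is an early transition state.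

What remains is the energy. The convention comes once: the level is ωB97M-V/def2-TZVP//B3LYP-D3(BJ)/def2-SVP in the gas phase and the energies are given in electronic energy, unless something else is named; a barrier is counted from the complex of the two partners. Across the path the computed energies yield a -52.8 kcal/mol reaction energy in electronic energy between the minima at the two ends of the path at ωB97M-V/def2-TZVP//B3LYP-D3(BJ)/def2-SVP in the gas phase. The choice of functional and basis can be followed on fixed structures: keeping the structures of the saddle point and of the minima on both sides as B3LYP-D3(BJ)/def2-SVP gave them, the barrier in electronic energy above the complex of the two partners in the gas phase is 12.3 kcal/mol at B3LYP-D3(BJ)/def2-SVP, 14.3 kcal/mol at B3LYP-D3(BJ)/def2-TZVP, 14.9 kcal/mol at M06-2X/6-311+G(d,p), 15.8 kcal/mol at ωB97X-D/6-311+G(d,p) and 14.4 kcal/mol at ωB97M-V/def2-TZVP. The climb itself stands as a barrier of 14.4 kcal/mol in electronic energy above the complex of the two partners at ωB97M-V/def2-TZVP//B3LYP-D3(BJ)/def2-SVP in the gas phase. The blind forecast of 15.0 kcal/mol for the barrier in electronic energy above the complex of the two partners at ωB97M-V/def2-TZVP//B3LYP-D3(BJ)/def2-SVP in the gas phase lies 0.6 kcal/mol over the calculated value and counts as a hit.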